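`C/[C:2](C1OCCO1)=[S+:9]\[O-:6].FC(F)(F)[C:4]#[CH:7]>>C[C@@:2]1(C2OCCO2)[S:9][O:6][CH:7]=[C:4]1C(F)(F)F`

`C/[C:2](CC#N)=[S+:9]\[O-:6].FC(F)(F)[C:4]#[CH:7]>>C[C@:2]1(CC#N)[S:9][O:6][CH:7]=[C:4]1C(F)(F)F`

Taken from left to right as drawn, the one reaction is a 1,3-dipolar cycloaddition of a sulfine (a thiocarbonyl oxide) to an alkyne and so is the other.

One group on C2 is all that separates the two: the 1,3-dioxolan-2-yl member has a 1,3-dioxolan-2-yl ring there, and the cyanomethyl member has a cyanomethyl group. On the left-hand side of each reaction stand two molecules. One is the sulfine, with a double bond between C2 and S9, a positive formal charge on S9 and a negative one on O6. The other, in both members, is the alkyne, with a triple bond between C4 and C7, a hydrogen on C7 and the trifluoromethyl group on C4. On the right-hand side stands one molecule, a five-membered ring of C2, S9, O6, C7 and C4, with no formal charges. That side has two new bonds: C2-C4 forms, and O6-C7 forms. As drawn, no pair of atoms loses its bond. C2-S9 drops to a single bond, and C4-C7 is a double bond on the right-hand side.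

The changed group sits on C2 on both sides, directly on an atom whose bonds change. On the left, C2 is the sulfine carbon; on the right, it is the ring atom bonded to S9 and C4. In the 1,3-dioxolan-2-yl member, the atom attached to C2 is the carbon between the two oxygens of the dioxolane ring. In the cyanomethyl member, it is a methylene carbon, and that carbon carries the cyano group.

A difference of 1.0 kcal/mol or less is too close to call; above that, the lower reaction energy is the more negative or less positive one; the level B3LYP-D3(BJ)/def2-SVP and electronic energy are common to the four reaction energies; a reaction energy is, for both members, the difference between the separate, relaxed molecules of the two sides, left-hand side subtracted from right-hand side; the same structures, those optimised in the gas phase, are used in both media.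

In the gas phase the reaction energy of the 1,3-dioxolan-2-yl member is -73.1 kcal/mol and that of the cyanomethyl member -70.0 kcal/mol: a difference of 3.1 kcal/mol, and the 1,3-dioxolan-2-yl member lies lower.

Taken in a conductor-like polarizable continuum model of acetonitrile, the reaction energy is -68.4 kcal/mol in the 1,3-dioxolan-2-yl member's case and -65.5 kcal/mol in the cyanomethyl member's; the difference comes to 2.9 kcal/mol, and the lower value belongs to the 1,3-dioxolan-2-yl member.

Subtracting the 1,3-dioxolan-2-yl member's reaction energy from the cyanomethyl member's gives the energy of a formal exchange: the cyanomethyl member's reaction forwards, the 1,3-dioxolan-2-yl member's backwards.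

The step from the gas phase to the conductor-like model of acetonitrile changes the reaction energy of the 1,3-dioxolan-2-yl member by +4.7 kcal/mol and that of the cyanomethyl member by +4.5 kcal/mol; the difference reads +3.1 kcal/mol in the gas phase and +2.9 kcal/mol in the conductor-like model of acetonitrile and so changes by 0.2 kcal/mol.

In this class, where 566 pairs of 461 reactions are counted, a reaction energy shifts by 4.7 kcal/mol in the median, a difference by 0.5 kcal/mol (sizes only); eight in ten differences change by 1.0 kcal/mol at most; 435 pairs can be ranked in the gas phase, and in the conductor-like model of acetonitrile the ranking is unchanged in 411, reversed in 1 and lost, as too close, in 23; that count includes this pair.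

If the pair is a new one of this class, estimate the difference in the conductor-like model of acetonitrile by the one in the gas phase; eight times out of ten the two lie within 1.0 kcal/mol; the ranking is kept in 411 of 435 ranked pairs; the 0.5 kcal/mol of a difference compares with 4.7 kcal/mol for a reaction energy on its own: at least double; the counts compare one setting with the other and give no verdict on the continuum model.

The rule, applied to this pair, misses by 0.2 kcal/mol, within the 1.0 kcal/mol allowed; the 1,3-dioxolan-2-yl member stays the lower member, in the gas phase and in the conductor-like model of acetonitrile.

How often such an estimate holds was counted on some computed cases of the class; for further cases it may hold less often.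

The def2-SVP basis is too small for the bonds of oxidised sulfur. B3LYP-D3(BJ)/def2-SVP puts the gas-phase reaction energies too low: on the same geometries ωB97M-V/def2-TZVP gives -60.2 kcal/mol for the 1,3-dioxolan-2-yl member and -57.4 kcal/mol for the cyanomethyl member.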